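A: At the reactant end of the path stands the open chain `C[C-:4]([CH:7]=[CH2:8])[N+:9]#[C:2]C(F)(F)F`. C4 carries the formal negative charge, and N9 the formal positive charge. C4 has three neighbours: the methyl carbon, C7 and N9. C7 carries one hydrogen and is double-bonded to C8, the methylene end of the chain. N9 in turn is triply bonded to C2, and C2 bears the trifluoromethyl group.

B: Then put the step beside it.

A: Drawn with its labels, the step is `C[C-:4]([CH:7]=[CH2:8])[N+:9]#[C:2]C(F)(F)F>>C[C:4]1=[CH:7][CH2:8][C:2](C(F)(F)F)=[N:9]1`.

B: On the right I count a five-membered ring with one nitrogen in it, and the formal charges are gone.

A: The step drawn here, read from left to right, is a 1,5-electrocyclisation of a C-vinyl nitrile ylide.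

B: Then C2-C8 forms, joining the methylene end to the carbon that bears the trifluoromethyl group. That is the one bond drawn as new.

A: Read the rest of the drawing too. C4-C7 rises to a double bond, and C7-C8 drops to a single bond. In the ring, N9 has a double bond to C2 and a single bond to C4. The methyl group stays on C4, the trifluoromethyl group stays on C2, and C8 is now a ring methylene.

B: The drawing alone gives no heights and no places on the path, so we need the terms of the calculation.

A: Here the level is B3LYP-D3(BJ)/def2-SVP in the gas phase, energies are told in electronic energy and a barrier is measured from the minimum at the reactant end of the path, save where something else is named. Likewise, the bond orders are of Wiberg's kind, in the IAO basis.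

B: Where does the transition state lie?

A: The transition state lies at 35% of the stretch of the path in which the bonds change.

B: Is it early or late by the bond order of C2-C8?

A: Early or late is judged here by the bond order: the forming bond has come 24% of its way at the transition state (early under 40%, late over 60%), which makes it early; the place on the way, in per cent of the stretch, is a second measure.

B: What do C2-C8 and the energy look like at that point?

A: 35% of the way along the stretch of the path in which the bonds change, the electronic energy at B3LYP-D3(BJ)/def2-SVP in the gas phase lies 12.7 kcal/mol above the minimum at the reactant end of the path; C2-C8 measures 2.44 Å (bond order 0.30).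

B: How high is the barrier, then?

A: The calculation gives a barrier that comes to 12.7 kcal/mol in electronic energy above the minimum at the reactant end of the path at B3LYP-D3(BJ)/def2-SVP in the gas phase. Beside it stands a barrier that comes to 11.3 kcal/mol in electronic energy above the minimum at the reactant end of the path at ωB97M-V/def2-TZVP//B3LYP-D3(BJ)/def2-SVP in the gas phase. The path runs in one stage.

B: What does C2-C8 look like further along, on the far side of the transition state?

A: 75% of the way along the stretch of the path in which the bonds change, the electronic energy at B3LYP-D3(BJ)/def2-SVP in the gas phase lies 6.1 kcal/mol below the minimum at the reactant end of the path; C2-C8 measures 1.95 Å (bond order 0.79). At 75% of that stretch the path is not yet at its end: the energy there lies 38.4 kcal/mol above the minimum at the product end of the path. The step has a reaction energy that comes to -44.5 kcal/mol in electronic energy between the minima at the two ends of the path at B3LYP-D3(BJ)/def2-SVP in the gas phase. B3LYP-D3(BJ)/def2-SVP puts this step's reaction energy too high: on the same geometries ωB97M-V/def2-TZVP gives -51.7 kcal/mol.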